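The chloro member: `Cl[C:6]1=[CH:8][CH2:4]O[CH2:3]1>>Cl[c:6]1[cH:8][cH:4]o[cH:3]1.[H][H]`

The tert-butyl member: `CC(C)(C)[C:6]1=[CH:8][CH2:4]O[CH2:3]1>>CC(C)(C)[c:6]1[cH:8][cH:4]o[cH:3]1.[H][H]`

As drawn, from left to right, either reaction is a loss of dihydrogen from a five-membered ring (a 1,4-elimination across the ring).

One group is the whole difference: the chloro member has a chlorine atom on C6, the tert-butyl member has a tert-butyl group on that same atom. The rest of the drawing is identical in both. The reactant is a five-membered ring of four carbons and one oxygen, with a double bond between C6 and C8. The oxygen is flanked by the two methylene carbons C3 and C4; C3 is bonded to C6, and C4 to C8. H4 stands on C4, H3 on C3. The bonds H4-C4 and C3-H3 break, and H4-H3 forms. C8-C6 drops to a single bond, while C4-C8 and C6-C3 each rise to a double bond. C6 carries no reacting hydrogen; it is the direct neighbour of C3, and C8 lies between it and C4. The products are dihydrogen and a furan with the group still on C6.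

The level and the medium stay the same throughout: B3LYP-D3(BJ)/def2-SVP, in the gas phase; the two barriers have one kind of zero: the reactant at its lowest located minimum; each structure is optimised at B3LYP-D3(BJ)/def2-SVP, and the harmonic frequencies are computed on it at the same level; gaps of 1.0 kcal/mol or less are left uncalled; a free energy here means 298.15 K and an ideal gas at 1 atm for every molecule.

In electronic energy one finds a barrier of 52.6 kcal/mol for the chloro member and of 51.1 kcal/mol for the tert-butyl member, a gap of 1.5 kcal/mol with the tert-butyl member as the lower.

The chloro member comes to a barrier of 48.7 kcal/mol in free energy, the tert-butyl member to one of 47.3 kcal/mol: the two lie 1.4 kcal/mol apart, and the tert-butyl member has the lower barrier.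

From electronic energy to free energy the chloro member's barrier moves by -3.9 kcal/mol and the tert-butyl member's by -3.8 kcal/mol; with its sign, as the tert-butyl member's barrier less the chloro member's, the gap reads -1.5 kcal/mol and then -1.4 kcal/mol: a move of 0.1 kcal/mol.

Among 213 counted pairs that 178 reactions of the class form, a gap moves by 0.3 kcal/mol in the median where a barrier moves by 4.1 kcal/mol (sizes alone), and by 0.6 kcal/mol or less in eight pairs of ten; 60 of the pairs have a gap that is called in electronic energy: in free energy the order is kept in 41 of these, turned round in none and too close to call in 19; this pair is one of those counted.

As for a further pair of this class, the gap in free energy is usually found within 0.6 kcal/mol of the gap in electronic energy; a single barrier is another matter: its median move, 4.1 kcal/mol, is at least twice the gap's, 0.3 kcal/mol; these numbers are on the change of the kind of energy alone, not on how true the harmonic treatment is.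

For this pair the gap's move is 0.1 kcal/mol: within the 0.6 kcal/mol of eight in ten; the order of the two holds, with the tert-butyl member the lower in electronic energy as in free energy.

How often such an estimate holds was counted on some computed cases of the class; for further cases it may hold less often.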